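The forecaster could see the structures, the bonds that change, the level and the medium. It could see no number of the calculation. I write the step down: `Fc1c(F)c(F)c([N:2]=[N+:4]=[N-:8])c(F)c1F.FC(F)[C:7]#[CH:9]>>Fc1c(F)c(F)c(-[n:2]2[n:4][n:8][cH:9][c:7]2C(F)F)c(F)c1F`. The step drawn here, read from left to right, is a 1,3-dipolar cycloaddition of an azide to an alkyne. Partner A is `[N-:8]=[N+:4]=[N:2]c1c(F)c(F)c(F)c(F)c1F`, which bears N2, N4 and N8, and partner B is `[CH:9]#[C:7]C(F)F`, which bears C7 and C9.

I read the drawing. N2 carries the pentafluorophenyl ring. C7 carries the difluoromethyl group and C9 carries a hydrogen. Two bonds must form: N2-C7 and N8-C9. The product holds a five-membered ring.

Now the forecaster's reasoning. The forecaster reasoned that both partners were electron-poor. It thought the fluorinated ring would pull density out of the azide. It reasoned that the main orbital interaction with the alkyne would be weakened. It also expected contact between the ring and the difluoromethyl group to add to the barrier. The forecaster reasoned that counting from the complex would add a further small amount.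

Then the geometry. The forecaster expected both forming bonds to stay over their final ring lengths. It expected N8 to come close to C9 because it mistook the terminal nitrogen for the more nucleophilic end, which in an azide is the substituted nitrogen, and because it thought C9 had the larger empty-orbital lobe. The forecaster reasoned that N2-C7 would be the longer contact because C7 was substituted and N2 sat next to the fluorinated ring. The forecaster pictured both forming bonds as partly developed and the alkyne as already bending; it concluded that the transition state would be central.

That is the forecast. I turn to the calculation and take one bond at a time.

I begin with N2-C7. The optimised saddle point has N2-C7 measuring 2.22 Å at the transition state, set against N2-C7 measuring 1.37 Å at the product end of the path. The blind forecast of 2.32 Å for N2-C7 at the transition state was 0.10 Å too long, which counts as a hit.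

Now N8-C9. This same structure has N8-C9 measuring 2.10 Å, set against N8-C9 measuring 1.36 Å at the product end of the path. The blind forecast of 2.14 Å for N8-C9 at the transition state was 0.04 Å too long, which counts as a hit.

Lengths are settled. I move to electron counts between the atoms. By bond order is meant the Wiberg bond order in the IAO basis, by charge the IAO charge, at B3LYP-D3(BJ)/def2-SVP. The two new contacts show a bond order of 0.25 for N2-C7 at the transition state and a bond order of 0.33 for N8-C9. Two of the old multiple bonds show a bond order of 2.14 for N4-N8 and a bond order of 2.53 for C7-C9.

How far has each new bond come? N2-C7 has covered 20% of the way to its product bond order, and N8-C9 has covered 25% of the way to its product bond order. The two forming bonds have made 22% of their change in bond order on average. The calculation also gives a synchronicity of 0.90 at the transition state. The blind forecast that the transition state would be central does not hold: this is an early transition state. Along the path the bonds change in one stage.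

What about charge on each partner? The saddle point carries a net charge of -0.01 e on partner A at the transition state, beside a net charge of 0.01 e on partner B at the transition state.

Energies come next. Unless something else is named, barriers are counted from the complex of the two partners and given in electronic energy, in the gas phase, at ωB97M-V/def2-TZVP//B3LYP-D3(BJ)/def2-SVP.

What does it cost to bend the partners, and what comes back? The 18.0 kcal/mol of electronic energy to distort partner A, the 7.9 kcal/mol of electronic energy to distort partner B and the electronic interaction energy of -17.5 kcal/mol between them add up to the barrier of 8.4 kcal/mol in electronic energy above the separated molecules at B3LYP-D3(BJ)/def2-SVP in the gas phase. The electronic distortion energy of partner B at B3LYP-D3(BJ)/def2-SVP in the gas phase, 7.9 kcal/mol, is smaller than that of partner A, 18.0 kcal/mol.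

I check the medium. Going from the gas phase to the SMD (solvation model based on density) continuum model of acetonitrile at B3LYP-D3(BJ)/def2-SVP, in electronic energy, raises the barrier, counted from the separated molecules, by 1.5 kcal/mol.

I look at the whole step. The two ends of the path are separated by a -67.0 kcal/mol reaction energy at ωB97M-V/def2-TZVP//B3LYP-D3(BJ)/def2-SVP in the gas phase, in electronic energy, between the minima at the two ends of the path.

One question remains. How high is the climb from the complex? The calculation arrives at a 20.3 kcal/mol barrier at ωB97M-V/def2-TZVP//B3LYP-D3(BJ)/def2-SVP in the gas phase, in electronic energy, above the complex of the two partners. The blind forecast of 27.5 kcal/mol for the barrier in electronic energy above the complex of the two partners at ωB97M-V/def2-TZVP//B3LYP-D3(BJ)/def2-SVP in the gas phase was 7.2 kcal/mol too high.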